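Which bonds have to be made and broken in `N#CC[C:7](CC#N)=[S+:5][O-:2].FC(F)(F)OC[C:8]#[CH:4]>>N#CC[C:7]1(CC#N)[S:5][O:2][C:8](COC(F)(F)F)=[CH:4]1`? Take the new ones, and you find two: C7-C4 forms and O2-C8 forms. And the broken ones? Go through the atoms on both sides and you find none, for every pair of atoms joined in the reactants is still joined in the product. Two of those bonds do change, though: the double bond C7-S5 drops to a single bond, and the triple bond C4-C8 drops to a double bond.

Now look at what each partner brings. The sulfur partner is a chain of three atoms, C7, S5 and O2, drawn with a formal plus on S5 and a formal minus on O2. C7 also carries two cyanomethyl arms, and the cyano groups at their ends stand unchanged on both sides of the arrow. The alkyne brings two atoms, C4 and C8. C4 is the terminal carbon and bears a hydrogen, while C8 bears the methylene that leads on to the trifluoromethoxy group.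

Which end goes to which? Read it off the product: C7 is joined to the terminal carbon C4, and O2 is joined to C8, the carbon with the substituent. Count the atoms: three from one partner, two from the other, and the product as drawn holds a five-membered ring running C7, S5, O2, C8, C4. What has become of the formal charges? They are gone, and S5 is drawn neutral, bonded to C7 and O2. C7 now has four single bonds: to its two arms, to S5 and to C4. The ring keeps one double bond, C4-C8, and C4 keeps its hydrogen. And what do you meet at the top of the path? At the saddle point the reacting atoms form a ring of five atoms.

Each number in a solvent rests on single points at the gas-phase geometries, in electronic energy at B3LYP-D3(BJ)/def2-SVP, and is set against the gas phase; the barrier is counted from the complex of the two partners; up to 0.5 kcal/mol counts as about the same. For closing this ring, the calculation finds a barrier of 20.8 kcal/mol in the gas phase. In acetonitrile the conductor-like model raises the barrier by 0.2 kcal/mol and SMD lowers it by 0.3 kcal/mol: both count as about the same as in the gas phase. In toluene the conductor-like model raises the barrier by 0.1 kcal/mol and SMD lowers it by 0.3 kcal/mol: both count as about the same as in the gas phase. In the conductor-like model the barrier comes out about the same in acetonitrile and in toluene: 0.1 kcal/mol apart. The charges are IAO charges. The labelled atoms are C7, S5 and O2 of the three-atom chain and C4 and C8 of the alkyne, where C7-C4 and O2-C8 form, C7-S5 drops to a single bond and C4-C8 drops to a double bond. At the transition state the labelled atoms bear 0.34 e less charge, signs aside, than at the reactant end of the path. In every 100 steps computed alike whose labelled atoms bear over 0.10 e less charge, signs aside, at the transition state, acetonitrile in the conductor-like model lowers the barrier in 31, raises it in 34 and leaves it about the same in 35: this step belongs to the 35 with about the same barrier; in SMD acetonitrile leaves this step's barrier about the same.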